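`COC(=O)[CH:4]=[N+:7]=[N-:8].CC(=O)OCC[C:3]#[CH:9]`

Which alkyne carbon does C4 bond to, and which one ends up on N8?

Notes to self on the reaction of `COC(=O)[CH:4]=[N+:7]=[N-:8]` with `CC(=O)OCC[C:3]#[CH:9]`. The diazo partner carries an ester group and a hydrogen on C4, and C4 is joined to N7, which is joined to the terminal N8. The alkyne has the triple bond C3-C9: C9 carries a hydrogen, and C3 carries the chain that ends in the acetate group. Two orientations are open, and each one builds a five-membered ring from C4, N7, N8 and the two alkyne carbons.

The substituted carbon at carbon path is `COC(=O)[CH:4]=[N+:7]=[N-:8].CC(=O)OCC[C:3]#[CH:9]>>COC(=O)[C@H:4]1[N:7]=[N:8][CH:9]=[C:3]1CCOC(C)=O`. Here C4-C3 forms and N8-C9 forms, which gives `COC(=O)[C@H:4]1[N:7]=[N:8][CH:9]=[C:3]1CCOC(C)=O`. In that ring the chain-bearing C3 is bonded to C4, and the hydrogen-bearing C9 is bonded to N8.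

The substituted carbon at nitrogen path is `COC(=O)[CH:4]=[N+:7]=[N-:8].CC(=O)OCC[C:3]#[CH:9]>>COC(=O)[C@@H:4]1[N:7]=[N:8][C:3](CCOC(C)=O)=[CH:9]1`. Here C4-C9 forms and N8-C3 forms, which gives `COC(=O)[C@H:4]1[CH:9]=[C:3](CCOC(C)=O)[N:8]=[N:7]1`. Now the chain-bearing C3 is bonded to N8, and the hydrogen-bearing C9 is bonded to C4. On both paths C4-N7 drops to a single bond and C3-C9 drops to a double bond.

A convention for everything below: bond orders are Wiberg bond orders in the IAO basis and charges are IAO charges, at B3LYP-D3(BJ)/def2-SVP. So, the open questions. How far have the new bonds come at each transition state? What barrier does each path have, and which path does the calculation favour?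

Both transition states have a ring of five reacting atoms, with the carbonyl group on C4 s-trans. Take the one that joins C4 to C3: C4-C3 has covered 31% of the way to its product bond order at the transition state of the substituted carbon at carbon path, and N8-C9 has covered 28% of the way to its product bond order. Now the one that joins C4 to C9: C4-C9 has covered 31% of the way to its product bond order at the transition state of the substituted carbon at nitrogen path, and N8-C3 has covered 25% of the way to its product bond order. On position along the path, the transition state is early in both paths.

Now the heights, for two paths that start from the same two molecules. The level is ωB97M-V/def2-TZVP//B3LYP-D3(BJ)/def2-SVP in the gas phase, the energies are given in electronic energy and a barrier is counted from the separated molecules, unless something else is named. Computed at that setting, going from the substituted carbon at carbon path to the substituted carbon at nitrogen path lowers the barrier in electronic energy above the separated molecules at ωB97M-V/def2-TZVP//B3LYP-D3(BJ)/def2-SVP in the gas phase by 1.2 kcal/mol, from 19.4 kcal/mol to 18.2 kcal/mol. The substituted carbon at nitrogen path is favoured over the substituted carbon at carbon path, of the paths computed.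

What sets the two transition states apart? Start with the carbon that comes from the diazo partner: the charge on C4 at the transition state of the substituted carbon at carbon path, -0.18 e, and that at the transition state of the substituted carbon at nitrogen path, -0.17 e, are about the same. The terminal nitrogen is next, with the calculation showing N8 with a charge of -0.05 e at the transition state of the substituted carbon at carbon path. Its counterpart is N8 with a charge of -0.07 e at the transition state of the substituted carbon at nitrogen path. On to the alkyne carbons, where the optimised structure of one orientation has C3 with a charge of -0.04 e at the transition state of the substituted carbon at carbon path and C9 with a charge of -0.24 e. The other orientation has C3 with a charge of -0.06 e at the transition state of the substituted carbon at nitrogen path and C9 with a charge of -0.22 e.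

And the two ring products? The reaction energy in electronic energy between the separate, relaxed molecules of the two sides at ωB97M-V/def2-TZVP//B3LYP-D3(BJ)/def2-SVP in the gas phase on the substituted carbon at carbon path, -49.5 kcal/mol, and that on the substituted carbon at nitrogen path, -49.9 kcal/mol, are about the same.

One comparison to keep for later, from the geometry method: the barrier in electronic energy above the separated molecules at B3LYP-D3(BJ)/def2-SVP in the gas phase on the substituted carbon at carbon path, 13.6 kcal/mol, is higher than that on the substituted carbon at nitrogen path, 11.6 kcal/mol.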